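`C/[N:4]=[N+:7](\C)[N-:8]c1c(F)c(F)c(F)c(F)c1F.FC(F)(F)[C:1]#[CH:5]`

Five atoms make up the ring in which the bonds change: N4, N7 and N8 of the azimine and C1 and C5 of the alkyne. The reaction as drawn is `C/[N:4]=[N+:7](\C)[N-:8]c1c(F)c(F)c(F)c(F)c1F.FC(F)(F)[C:1]#[CH:5]>>C[N:4]1[N:7](C)[N:8](c2c(F)c(F)c(F)c(F)c2F)[CH:5]=[C:1]1C(F)(F)F`. As drawn, from left to right, this step is a 1,3-dipolar cycloaddition of an azimine to an alkyne.

The three nitrogens of `C/[N:4]=[N+:7](\C)[N-:8]c1c(F)c(F)c(F)c(F)c1F` form an open chain. N4 carries a methyl group and is joined by a double bond to N7, which carries the second methyl group and the formal positive charge. N8, at the other end of the chain, carries the formal negative charge and a pentafluorophenyl group. In `[CH:5]#[C:1]C(F)(F)F` the triple bond joins C1, which bears the trifluoromethyl group, to C5, which bears the only hydrogen of that molecule.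

The two ends of the chain meet the two ends of the triple bond. Two new bonds form, N4-C1 and N8-C5, and they differ in kind: one joins the methyl-bearing nitrogen to the carbon with the trifluoromethyl group, the other joins the nitrogen with the pentafluorophenyl group to the carbon with the hydrogen. N7 takes on no new partner and stays between N4 and N8. N4-N7 drops to a single bond, and C1-C5 drops to a double bond. Nothing leaves and no hydrogen moves: every atom of the two reactants is found again in `CN1C(C(F)(F)F)=CN(c2c(F)c(F)c(F)c(F)c2F)N1C`, a five-membered ring of three adjacent nitrogens and two carbons, drawn with no formal charges.

What stays open can be put as questions. Where on the path does the transition state lie? How high is it? Does the path have one stage or several? Do N4-C1 and N8-C5 change together or one after the other?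

The answers come from a calculation on this pair of molecules. What follows is electronic energy at B3LYP-D3(BJ)/def2-SVP in the gas phase wherever nothing else is named, with each barrier counted from the complex of the two partners. The charges are IAO charges and the bond orders are of Wiberg's kind, in the IAO basis.

The distances to look at are those across the two gaps, between N4 and C1 and between N8 and C5. 25% into the stretch of the path in which the bonds change, the electronic energy at B3LYP-D3(BJ)/def2-SVP in the gas phase stands at 11.8 kcal/mol above the complex of the two partners; N4-C1 is 2.34 Å long (bond order 0.14), N8-C5 is 2.44 Å long (0.13).

The next thing to look at is the crest of the profile. The transition state comes at 47% of the stretch of the path in which the bonds change, and judged by how far the bond changes have come, the transition state is early. The calculation finds a barrier of 15.6 kcal/mol in electronic energy above the complex of the two partners at B3LYP-D3(BJ)/def2-SVP in the gas phase. The same crest carries a barrier of 18.0 kcal/mol in electronic energy above the complex of the two partners at ωB97M-V/def2-TZVP//B3LYP-D3(BJ)/def2-SVP in the gas phase.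

Now the shape of the whole profile. The path has a single stage.

The two new bonds each have their own mark on that stretch. N4-C1 is half changed at 56% of the stretch of the path in which the bonds change, and N8-C5 is half changed at 63% of that stretch.

The same two pairs of atoms come into view once more, in the closing part of the stretch. 99% into the stretch of the path in which the bonds change, the electronic energy at B3LYP-D3(BJ)/def2-SVP in the gas phase stands at 28.1 kcal/mol below the complex of the two partners; N4-C1 is 1.46 Å long (bond order 1.06), N8-C5 is 1.54 Å long (0.95). At 99% of that stretch the path is not yet at its end: the energy there lies 21.4 kcal/mol above the minimum at the product end of the path. The step as a whole has a reaction energy in electronic energy between the minima at the two ends of the path at B3LYP-D3(BJ)/def2-SVP in the gas phase that comes to -49.5 kcal/mol.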